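`C/[CH:6]=[CH:1]\[CH2:9][O:4]/[CH:3]=[CH:5]/c1cc(F)cc(F)c1`

A: Start with the reacting atoms. C5 carries a difluorophenyl ring, C6 carries a methyl group, and O4 stands between C3 and the methylene carbon C9.

B: And the step as drawn?

A: It runs `C/[CH:6]=[CH:1]\[CH2:9][O:4]/[CH:3]=[CH:5]/c1cc(F)cc(F)c1>>C[C@H:6]([CH:1]=[CH2:9])[C@@H:5](c1cc(F)cc(F)c1)[CH:3]=[O:4]`.

B: Which bonds change?

A: C5-C6 forms and O4-C9 breaks. C3-O4 rises to a double bond, and so does C9-C1. C5-C3 drops to a single bond. C1-C6 drops to a single bond.

A: The step drawn here, read from left to right, is a Claisen-type [3,3]-sigmatropic rearrangement of an allyl vinyl or allyl aryl ether, sulfide or amine.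

B: What would a forecaster make of the climb, from the structures alone?

A: The forecaster reasoned that the new bond at C5 would cost the conjugation of C5 with the ring, and that this should raise the barrier. It reasoned that the ring would also stabilise partial radical or charge character at C5. It thought that the methyl group on C6 would add some resistance.

B: And the energy of the whole step?

A: The forecaster expected the new aldehyde to make the step favourable. It thought that the lost conjugation of the ring with the alkene would reduce that gain, and that the two neighbouring stereocentres would reduce it as well.

B: Now the calculation. What does the saddle point look like, and how high is it?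

A: There the reacting atoms form a ring of six atoms, a chair. The setting, unless another is named: electronic energy, ωB97M-V/def2-TZVP//B3LYP-D3(BJ)/def2-SVP, the gas phase, with a barrier measured from the reactant at its lowest located minimum. The calculation gives a barrier that comes to 31.2 kcal/mol above the reactant at its lowest located minimum, in electronic energy at ωB97M-V/def2-TZVP//B3LYP-D3(BJ)/def2-SVP in the gas phase. The blind forecast of 27.0 kcal/mol for the barrier in electronic energy above the reactant at its lowest located minimum at ωB97M-V/def2-TZVP//B3LYP-D3(BJ)/def2-SVP in the gas phase came out 4.2 kcal/mol too low.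

B: Is that the only number one could call the barrier?

A: Zero-point energy comes first, with a barrier that comes to 29.6 kcal/mol above the reactant at its lowest located minimum, in electronic energy with zero-point energy at ωB97M-V/def2-TZVP//B3LYP-D3(BJ)/def2-SVP in the gas phase. Enthalpy brings a barrier that comes to 29.1 kcal/mol above the reactant at its lowest located minimum, in enthalpy at ωB97M-V/def2-TZVP//B3LYP-D3(BJ)/def2-SVP in the gas phase.

B: And free energy?

A: The harmonic treatment yields a barrier that comes to 31.6 kcal/mol above the reactant at its lowest located minimum, in free energy (harmonic, 1 atm) at ωB97M-V/def2-TZVP//B3LYP-D3(BJ)/def2-SVP in the gas phase. A molar standard state yields a barrier that comes to 31.6 kcal/mol above the reactant at its lowest located minimum, in free energy (harmonic, 1 M) at ωB97M-V/def2-TZVP//B3LYP-D3(BJ)/def2-SVP in the gas phase.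

B: What is the treatment of low modes after Grimme?

A: Each vibration's entropy is placed between that of a harmonic oscillator and that of a free rotor, the softer the vibration the closer to the rotor, while zero-point energy and enthalpy stay harmonic. That treatment yields a barrier that comes to 30.7 kcal/mol above the reactant at its lowest located minimum, in free energy (low modes after Grimme, 1 atm) at ωB97M-V/def2-TZVP//B3LYP-D3(BJ)/def2-SVP in the gas phase. With the molar standard state it yields a barrier that comes to 30.7 kcal/mol above the reactant at its lowest located minimum, in free energy (low modes after Grimme, 1 M) at ωB97M-V/def2-TZVP//B3LYP-D3(BJ)/def2-SVP in the gas phase.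

B: What about other levels of theory?

A: Level after level on the same structures (the saddle point and the minima on both sides, from B3LYP-D3(BJ)/def2-SVP), the barrier in electronic energy above the reactant at its lowest located minimum in the gas phase reads 25.1 kcal/mol at B3LYP-D3(BJ)/def2-SVP, 29.7 kcal/mol at B3LYP/6-31G(d), 32.5 kcal/mol at ωB97X-D/def2-SVP, 31.3 kcal/mol at ωB97X-D/def2-TZVP and 31.2 kcal/mol at ωB97M-V/def2-TZVP. Against the geometry's own level, from B3LYP-D3(BJ)/def2-SVP to B3LYP/6-31G(d)//B3LYP-D3(BJ)/def2-SVP the barrier, counted from the reactant at its lowest located minimum, rises by 4.6 kcal/mol; both barriers are in electronic energy in the gas phase. Likewise, from B3LYP-D3(BJ)/def2-SVP to ωB97X-D/def2-SVP//B3LYP-D3(BJ)/def2-SVP the barrier, counted from the reactant at its lowest located minimum, rises by 7.4 kcal/mol; both barriers are in electronic energy in the gas phase, and from B3LYP-D3(BJ)/def2-SVP to ωB97X-D/def2-TZVP//B3LYP-D3(BJ)/def2-SVP the barrier, counted from the reactant at its lowest located minimum, rises by 6.2 kcal/mol; both barriers are in electronic energy in the gas phase.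

B: Where does the step lead?

A: The calculation finds a reaction energy that comes to -11.6 kcal/mol between the minima at the two ends of the path, in electronic energy at ωB97M-V/def2-TZVP//B3LYP-D3(BJ)/def2-SVP in the gas phase. The geometry's own level gives a reaction energy that comes to -8.2 kcal/mol between the minima at the two ends of the path, in electronic energy at B3LYP-D3(BJ)/def2-SVP in the gas phase. Another count brings a reaction energy that comes to -14.2 kcal/mol between the reactant and the product, each at its lowest located minimum, in electronic energy at ωB97M-V/def2-TZVP//B3LYP-D3(BJ)/def2-SVP in the gas phase. On the reaction energy, the blind forecast of -14.0 kcal/mol for the reaction energy in electronic energy between the reactant and the product, each at its lowest located minimum at ωB97M-V/def2-TZVP//B3LYP-D3(BJ)/def2-SVP in the gas phase came out 0.2 kcal/mol too high, which counts as a hit.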